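`Cl[C:8]1=[C:7](Oc2ccccc2)[C@@H:3]2CC[C@H:1]1[C:2]2=[O:4]`

C2 is a carbonyl carbon, double-bonded to O4, and it bridges C1 and C3. C1 is bonded to C8, which carries chlorine, while C3 is bonded to C7, which carries the phenoxy group. C7 and C8 share a double bond, and a chain of two methylene groups links C1 and C3 by a second route. The change as drawn is `Cl[C:8]1=[C:7](Oc2ccccc2)[C@@H:3]2CC[C@H:1]1[C:2]2=[O:4]>>[O+:4]#[C-:2].Cl[C:8]1=[CH:1]CC[CH:3]=[C:7]1Oc1ccccc1`.

Two bonds must break, C1-C2 and C3-C2, and this sets C2 free with O4 as a separate molecule. In the ring that stays, C1-C8 rises to a double bond, C7-C3 rises to a double bond and C8-C7 drops to a single bond, while in the molecule that leaves, C2-O4 rises to a triple bond.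

As drawn, from left to right, this step is a cheletropic loss of carbon monoxide from a cyclic ketone to a diene.

How high is the saddle point of this step? Is that height one number, or does it change with the kind of energy and with the level of theory?

Unless something else is named, barriers are counted from the reactant at its lowest located minimum and given in electronic energy, in the gas phase, at ωB97M-V/def2-TZVP//B3LYP-D3(BJ)/def2-SVP. The starting point for this step is a barrier of 36.9 kcal/mol above the reactant at its lowest located minimum, in electronic energy at ωB97M-V/def2-TZVP//B3LYP-D3(BJ)/def2-SVP in the gas phase.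

What becomes of that figure once the vibrations enter? The step then has a barrier of 34.3 kcal/mol above the reactant at its lowest located minimum, in electronic energy with zero-point energy at ωB97M-V/def2-TZVP//B3LYP-D3(BJ)/def2-SVP in the gas phase.

The enthalpy of activation is the difference in enthalpy between the saddle point and the reactant, with the thermal energy of motion and the pressure-volume term added to the electronic and zero-point energy. On that count the step has a barrier of 34.7 kcal/mol above the reactant at its lowest located minimum, in enthalpy at ωB97M-V/def2-TZVP//B3LYP-D3(BJ)/def2-SVP in the gas phase.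

What of the free energy? The calculation assigns the step a barrier of 33.6 kcal/mol above the reactant at its lowest located minimum, in free energy (harmonic, 1 atm) at ωB97M-V/def2-TZVP//B3LYP-D3(BJ)/def2-SVP in the gas phase. The low modes get their own treatment next, and the step then has a barrier of 33.8 kcal/mol above the reactant at its lowest located minimum, in free energy (low modes after Grimme, 1 atm) at ωB97M-V/def2-TZVP//B3LYP-D3(BJ)/def2-SVP in the gas phase.

Does the standard state touch these numbers? The harmonic treatment yields a barrier of 33.6 kcal/mol above the reactant at its lowest located minimum, in free energy (harmonic, 1 M) at ωB97M-V/def2-TZVP//B3LYP-D3(BJ)/def2-SVP in the gas phase. The treatment of the low modes yields a barrier of 33.8 kcal/mol above the reactant at its lowest located minimum, in free energy (low modes after Grimme, 1 M) at ωB97M-V/def2-TZVP//B3LYP-D3(BJ)/def2-SVP in the gas phase.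

The structures can stay while the method changes. What does each level then give? Keeping the structures of the saddle point and of the minima on both sides as B3LYP-D3(BJ)/def2-SVP gave them, the barrier in electronic energy above the reactant at its lowest located minimum in the gas phase is 34.2 kcal/mol at B3LYP-D3(BJ)/def2-SVP, 32.1 kcal/mol at B3LYP/6-31G(d), 32.1 kcal/mol at B3LYP-D3(BJ)/6-31G(d), 41.8 kcal/mol at ωB97X-D/def2-SVP and 36.9 kcal/mol at ωB97M-V/def2-TZVP.

How far does each of the others lie from the level of the geometry? First, with B3LYP-D3(BJ)/def2-SVP as the reference, B3LYP/6-31G(d)//B3LYP-D3(BJ)/def2-SVP gives a barrier, counted from the reactant at its lowest located minimum, that is 2.1 kcal/mol lower, in electronic energy in the gas phase. Second, with B3LYP-D3(BJ)/def2-SVP as the reference, B3LYP-D3(BJ)/6-31G(d)//B3LYP-D3(BJ)/def2-SVP gives a barrier, counted from the reactant at its lowest located minimum, that is 2.1 kcal/mol lower, in electronic energy in the gas phase. Third, with B3LYP-D3(BJ)/def2-SVP as the reference, ωB97X-D/def2-SVP//B3LYP-D3(BJ)/def2-SVP gives a barrier, counted from the reactant at its lowest located minimum, that is 7.6 kcal/mol higher, in electronic energy in the gas phase.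

Where does the step lead?

The step has a reaction energy that comes to 5.5 kcal/mol between the minima at the two ends of the path, in electronic energy at B3LYP-D3(BJ)/def2-SVP in the gas phase.

It also has a reaction energy that comes to 3.6 kcal/mol between the minima at the two ends of the path, in electronic energy at ωB97M-V/def2-TZVP//B3LYP-D3(BJ)/def2-SVP in the gas phase.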